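`C[CH:5]=[CH2:1].[H]/N=[CH:9]/C(C)=C\N`

Which bonds have to be made and broken between C1, C5, C9 and H9 in `C[CH:5]=[CH2:1].[H]/N=[CH:9]/C(C)=C\N>>[H]/N=[C:9](\C(C)=C/N)[CH:5](C)[CH3:1]`? What changes in this step is this: a carbon-carbon bond forms, a carbon-hydrogen bond forms, a carbon-hydrogen bond breaks and a carbon-carbon double bond becomes a single bond; the class of this step holds steps that start from two molecules, taken from a public data set and computed anew, that share one pattern of such changes with it. The class takes in which changing bonds share an atom and leaves out all else in a structure; in size the members go up to 10 non-hydrogen atoms.

Which atoms does each change fall on? C1-H9 and C5-C9 are the new bonds. C9-H9 breaks, and C5-C1 drops to a single bond.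

What does the alkene partner bring? This molecule is propene. C1 is its methylene end, bearing two hydrogens, and C5 is the inner alkene carbon, bearing one hydrogen and the methyl group.

What does the other molecule bring? It is an open chain with an imine at one end and an amino group at the other. C9 is the imine carbon: it bears H9, carries a double bond to the imine nitrogen, which has a hydrogen of its own, and is joined by a single bond to a carbon bearing a methyl group. That carbon is double-bonded to a carbon that bears the amino group.

What shape do the reacting atoms take? At the saddle point C1, C5, C9 and H9 form a ring of four atoms.

What is new in the product? C9 bears C5 where H9 stood, and C1 is now a methyl group with the former H9 as its third hydrogen. C5 bears two methyl groups and its one hydrogen, an isopropyl group on the imine carbon.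

On geometries from B3LYP-D3(BJ)/def2-SVP throughout: electronic energies in the gas phase, with barriers from the separated molecules.

+0.7 kcal/mol: by so much this step's barrier moves from M06-2X/def2-TZVP, 71.6 kcal/mol, to ωB97M-V/def2-TZVP, 72.3 kcal/mol. The class's own record, 86 steps computed alike: a median move of -0.3 kcal/mol, eight of ten from -1.8 kcal/mol to +0.8 kcal/mol: this step lies inside that span. A small median move, -0.3 kcal/mol: the allowance is what to mind; take the barrier at M06-2X/def2-TZVP of a next step computed alike and add the median of its class; the barrier at ωB97M-V/def2-TZVP should lie within 1.5 kcal/mol of that: eight of ten or more of the counted steps lay inside. This step's own barriers, 71.6 kcal/mol at M06-2X/def2-TZVP and 72.3 kcal/mol at ωB97M-V/def2-TZVP, differ by 0.7 kcal/mol; adding the median gives 71.3 kcal/mol and leaves 1.0 kcal/mol: within the allowance; on this step the median added makes the miss larger, not smaller. This step belongs to the 86 steps counted.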